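Let us start with what is on the board. In the diene `Cl/[CH:6]=[CH:1]/[CH:5]=[CH2:4]` the chlorine sits on C6, one terminus of the four-carbon chain, and the other terminus, C4, is a methylene end. In the dienophile `CNC(=O)[CH:9]=[CH2:7]` the methylamide group sits on C9, and C7 is a methylene end. Each terminus of the diene has to find a carbon of the dienophile, and there are two ways to pair them.

One pairing joins C6 to C9 and C4 to C7. This is the ortho pairing, and the carbon bearing chlorine ends up next to the carbon bearing the amide group. The other pairing joins C6 to C7 and C4 to C9. This is the meta pairing, and C7 stands between those two carbons in the new ring. Either way, two new bonds form and a ring of six carbons closes. C1-C6, C4-C5 and C7-C9 each drop to a single bond, and C5-C1 rises to a double bond.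

Each pairing then comes under two names, endo and exo, with the same bonds changing. The ortho pairing leads to `CNC(=O)[C@@H]1CCC=C[C@@H]1Cl` by the endo path and `CNC(=O)[C@@H]1CCC=C[C@H]1Cl` by the exo path. The meta pairing leads to `CNC(=O)[C@H]1CC=C[C@@H](Cl)C1` by the endo path and `CNC(=O)[C@H]1CC=C[C@H](Cl)C1` by the exo path. Within each pairing the two products are stereoisomers. On all four paths the reacting atoms form a ring of six atoms at the transition state, and the amide carbonyl group is s-cis to the reacting C7-C9 double bond.

So we have three questions on the board. How far has each new bond come at each transition state? How high is each barrier? Do the barriers divide by pairing, or by endo and exo?

To follow the bonds we need one convention: by bond order is meant the Wiberg bond order in the IAO basis, at B3LYP-D3(BJ)/def2-SVP. Take the endo ortho path. In the optimised structure, C4-C7 has covered 44% of the way to its product bond order at the transition state of the endo ortho path, and C6-C9 has covered 26% of the way to its product bond order. Taking the pair of bonds as one, the two forming bonds have made 35% of their change in bond order on average. Now the exo ortho path, with the same two bonds on the board. Here C4-C7 has covered 43% of the way to its product bond order at the transition state of the exo ortho path, and C6-C9 has covered 27% of the way to its product bond order.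

We turn to the meta pairing, where the new bonds are C4-C9 and C6-C7. On the endo meta path, C4-C9 has covered 31% of the way to its product bond order at the transition state of the endo meta path, and C6-C7 has covered 39% of the way to its product bond order. On the exo meta path, C4-C9 has covered 31% of the way to its product bond order at the transition state of the exo meta path, and C6-C7 has covered 40% of the way to its product bond order. Where on the way do these saddle points stand? In the calculation, the transition state is early in all four paths.

Now the heights. The level is ωB97M-V/def2-TZVP//B3LYP-D3(BJ)/def2-SVP in the gas phase and the energies are given in electronic energy, unless something else is named; a barrier is counted from the separated molecules. All four paths start from the same two molecules, and in rising order of the barrier in electronic energy above the separated molecules at ωB97M-V/def2-TZVP//B3LYP-D3(BJ)/def2-SVP in the gas phase: the exo ortho path, 15.5 kcal/mol, and the endo ortho path, 16.2 kcal/mol, about the same; the exo meta path, 17.3 kcal/mol, and the endo meta path, 18.1 kcal/mol, about the same. Looking at the ortho pairing, the barrier in electronic energy above the separated molecules at ωB97M-V/def2-TZVP//B3LYP-D3(BJ)/def2-SVP in the gas phase of the exo ortho path and that of the endo ortho path lie 0.7 kcal/mol apart, which counts as about the same. For those two paths, the exo ortho path and the endo ortho path lie too close to name a winner. Across the pairings on the exo side, the barrier in electronic energy above the separated molecules at ωB97M-V/def2-TZVP//B3LYP-D3(BJ)/def2-SVP in the gas phase of the exo meta path lies 1.8 kcal/mol above that of the exo ortho path. Across both the pairing and the name, the barrier in electronic energy above the separated molecules at ωB97M-V/def2-TZVP//B3LYP-D3(BJ)/def2-SVP in the gas phase of the exo ortho path lies 2.6 kcal/mol below that of the endo meta path. The series as a whole spans a range of 2.6 kcal/mol between the lowest and the highest value of the barrier in electronic energy above the separated molecules at ωB97M-V/def2-TZVP//B3LYP-D3(BJ)/def2-SVP in the gas phase in the series.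

What sets the transition states apart? We can ask how evenly the two new bonds share the work at each saddle point. In rising order of the synchronicity at the transition state: the endo ortho path, 0.75, and the exo ortho path, 0.77, about the same; the exo meta path, 0.87, and the endo meta path, 0.89, about the same.

Now the products. For the ortho pairing the calculation has a reaction energy of -47.9 kcal/mol in electronic energy between the separate, relaxed molecules of the two sides at ωB97M-V/def2-TZVP//B3LYP-D3(BJ)/def2-SVP in the gas phase on the endo ortho path, and a reaction energy of -48.9 kcal/mol in electronic energy between the separate, relaxed molecules of the two sides at ωB97M-V/def2-TZVP//B3LYP-D3(BJ)/def2-SVP in the gas phase on the exo ortho path. For the meta pairing we read a reaction energy of -47.2 kcal/mol in electronic energy between the separate, relaxed molecules of the two sides at ωB97M-V/def2-TZVP//B3LYP-D3(BJ)/def2-SVP in the gas phase on the endo meta path, and a reaction energy of -49.4 kcal/mol in electronic energy between the separate, relaxed molecules of the two sides at ωB97M-V/def2-TZVP//B3LYP-D3(BJ)/def2-SVP in the gas phase on the exo meta path.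

Let us go back to the ortho pairing for one last look. The endo ortho path also has a barrier on the endo ortho path of 8.6 kcal/mol in electronic energy above the separated molecules at B3LYP-D3(BJ)/def2-SVP in the gas phase. The exo ortho path also has a barrier on the exo ortho path of 8.0 kcal/mol in electronic energy above the separated molecules at B3LYP-D3(BJ)/def2-SVP in the gas phase.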